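Look at the groups on or next to the reacting atoms as you read this reaction: `CC(=O)[N-:1][N+:4](C)=[CH2:6].Fc1cc(F)cc([C:3]#[CH:2])c1>>CC(=O)[N:1]1[N:4](C)[CH2:6][CH:2]=[C:3]1c1cc(F)cc(F)c1`. As drawn, from left to right, this step is a 1,3-dipolar cycloaddition of an azomethine imine to an alkyne. What do you see on the left? One molecule holds a chain of three atoms: C6, N4 and N1. C6 is a methylene end, double-bonded to N4. N4 carries a methyl group and the formal positive charge. N1, bonded to N4, carries the formal negative charge and an acetyl group. And the other molecule? It is a terminal alkyne, with a triple bond joining C2 to C3. C2 holds one hydrogen, and C3 holds a phenyl ring with a fluorine atom at each meta position. What is new on the right? Two bonds form: C6-C2 is a new bond, and N1-C3 is a new bond. Is any bond gone? None is gone outright: C6-N4 drops to a single bond, and C2-C3 drops to a double bond. The two molecules have become one, and that one molecule contains a new five-membered ring of two nitrogen atoms and three carbon atoms. What has become of the formal charges? N1 and N4 carry none in the product. C3 now bears both N1 and the phenyl ring, and C6 is a methylene group between N4 and C2. Electronic energies in the gas phase are used throughout; one set of geometries, optimised at B3LYP-D3(BJ)/def2-SVP, serves both levels; a reaction energy is the difference between the separate, relaxed molecules of the two sides. This step's reaction energy reads -63.2 kcal/mol at B3LYP-D3(BJ)/def2-SVP and -62.7 kcal/mol at ωB97M-V/def2-TZVP; that is a shift of +0.5 kcal/mol. In this class, with 448 steps counted, the shift has its median at +1.9 kcal/mol; +0.8 kcal/mol to +3.0 kcal/mol holds eight of ten; among those counted, this step lies under that span. For a further step in this class, its reaction energy at B3LYP-D3(BJ)/def2-SVP plus 1.9 kcal/mol stands for the one at ωB97M-V/def2-TZVP, give or take 1.1 kcal/mol (how far that span reaches from its median); what the margin covers is the shift's spread among the counted steps, not the error of either level; 1.1 kcal/mol of margin on a median of 1.9 kcal/mol is more than half: what carries to a further step is the direction of the shift more than its size. This step by the rule: -63.2 kcal/mol plus 1.9 kcal/mol comes to -61.3 kcal/mol; at ωB97M-V/def2-TZVP the calculation gives -62.7 kcal/mol; the two values lie 1.4 kcal/mol apart, outside the margin; without the median shift the two values lie 0.5 kcal/mol apart: on this step the rule widens the gap.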